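In `O=[C:9]=[CH:8]F`, C8 carries the fluorine and a hydrogen and is double-bonded to C9, which in turn is double-bonded to the ketene oxygen. In `C[Si](C)(C)OC[CH:4]=[O:2]`, C4 is the aldehyde carbon: it carries a hydrogen, is double-bonded to O2, and is joined to a methylene group that bears the oxygen of the silyl ether. The product `C[Si](C)(C)OC[C@@H:4]1[O:2][C:9](=O)[C@H:8]1F` holds a four-membered lactone ring. Its ring atoms are C4, C8, C9 and O2. C8-C4 forms and C9-O2 forms; C8-C9 drops to a single bond and C4-O2 drops to a single bond.

From these structures the forecaster reasoned that the step would be a thermal cycloaddition of the ketene across the aldehyde carbonyl. It thought that C9 should be the most electrophilic site and that the lone pair on O2 should be the best nucleophile present. The forecaster argued that the fluorine on C8 would make C9 more electrophilic and that it would make C8 less nucleophilic in the early phase. O2 would therefore add to C9 first, and only then would C8 swing in to bond with C4. The forecaster pictured a single transition state on a path that would run in two recognisable stages. It reasoned that C9-O2 would be well along at the saddle point, while C8-C4 would still be long, and that the transition state would lie around the middle of the overall transformation. The forecaster judged that an uncatalysed addition of this kind should be hard, even with help from the fluorine.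

Unless something else is named, an energy here is an electronic energy at B3LYP-D3(BJ)/def2-SVP in the gas phase, and a barrier is counted from the complex of the two partners. By bond order is meant the Wiberg bond order in the IAO basis, by charge the IAO charge.

The path can now be followed from its reactant end, and what there is to look at are the two pairs of atoms that end up bonded. In the calculation, 2% into the stretch of the path in which the bonds change, the electronic energy at B3LYP-D3(BJ)/def2-SVP in the gas phase stands at 6.9 kcal/mol above the complex of the two partners; C8-C4 is 2.66 Å long (bond order 0.05), C9-O2 is 2.33 Å long (0.07).

The next place to look is the top of the climb, where the same two pairs of atoms are the ones to watch. On the computed path, 30% into that stretch the energy stands at 13.3 kcal/mol; C8-C4 is 2.30 Å long (bond order 0.26), C9-O2 is 1.90 Å long (0.34). Where on the path does this summit lie? The transition state comes at 30% of the stretch of the path in which the bonds change. On the position of this saddle point, the blind forecast that the transition state would be central does not hold: judged by how far the bond changes have come, the transition state is early.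

The climb to the summit comes out as a barrier in electronic energy above the complex of the two partners at B3LYP-D3(BJ)/def2-SVP in the gas phase that comes to 13.3 kcal/mol. Beside it stands a barrier in electronic energy above the complex of the two partners at ωB97M-V/def2-TZVP//B3LYP-D3(BJ)/def2-SVP in the gas phase that comes to 14.9 kcal/mol. The blind forecast of 28.0 kcal/mol for the barrier in electronic energy above the complex of the two partners at B3LYP-D3(BJ)/def2-SVP in the gas phase was 14.7 kcal/mol too high.

The last place to look is the product end of the stretch. There, 99% into the stretch of the path in which the bonds change, the electronic energy at B3LYP-D3(BJ)/def2-SVP in the gas phase stands at 28.8 kcal/mol below the complex of the two partners; C8-C4 is 1.58 Å long (bond order 0.93), C9-O2 is 1.39 Å long (0.97).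

Do the two new bonds change together or one after the other? At the transition state, C9-O2 and C8-C4 are about equally far along. Along the stretch as a whole, C9-O2 reaches half of its change at 40% of the stretch of the path in which the bonds change, and C8-C4 reaches half of its change at 44% of that stretch. Regarding the sequence of these two bonds, the blind forecast that C9-O2 would change before C8-C4 along the path stays open: the calculation does not settle it. The shape of the path is the remaining matter: the forecast that the path would run in two stages does not hold: along the path the bonds change in one stage.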